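I start at the reactant end, where every bond stands as drawn on the left. The reaction is `C[C:1]#[N+:3][CH2-:8].COC[N:9]=[C:2](C)C>>COC[N:9]1[CH2:8][N:3]=[C:1](C)[C:2]1(C)C`. The step drawn here, read from left to right, is a 1,3-dipolar cycloaddition of a nitrile ylide to an imine.

I take the two partners one at a time. The nitrile ylide is `[CH2-:8][N+:3]#[C:1]C`. Its chain runs from a methyl group to C1, then N3, then C8. N3 carries the formal plus charge. C8 is a methylene end and carries the formal minus charge. C1 and C8 are the two atoms that take up new partners. The imine is `COC[N:9]=[C:2](C)C`. Its double bond joins N9 and C2. C2 carries two methyl groups. N9 carries a methoxymethyl group.

I now hold the right side against the left. C1 is bonded to C2 there. C8 is bonded to N9 there. So two bonds form: C1-C2 and C8-N9. C2-N9 drops to a single bond, and C1-N3 drops from a triple to a double bond. I walk round the new ring: N9, C8, N3, C1, C2, and back to N9. The product as drawn has a five-membered ring. C1 keeps its methyl group, and C2 keeps both of its methyl groups. N9 keeps the methoxymethyl group. No atom leaves.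

The drawing stops there. For the rest I need the calculation. I fix my terms. Here the level is B3LYP-D3(BJ)/def2-SVP in the gas phase, energies are told in electronic energy and a barrier is measured from the complex of the two partners, save where something else is named. By bond order is meant the Wiberg bond order in the IAO basis, by charge the IAO charge.

I walk along the path now. I stop at the atom pairs C1 and C2, C8 and N9. In the calculation, 26% of the way along the stretch of the path in which the bonds change, the electronic energy at B3LYP-D3(BJ)/def2-SVP in the gas phase lies 8.9 kcal/mol above the complex of the two partners; C1-C2 measures 2.42 Å (bond order 0.16), C8-N9 measures 2.56 Å (0.11).

Now the saddle point. Where does the transition state lie? The transition state lies at 40% of the stretch of the path in which the bonds change. And how high is the barrier? The calculation gives a barrier that comes to 10.3 kcal/mol above the complex of the two partners, in electronic energy at B3LYP-D3(BJ)/def2-SVP in the gas phase. Beside it stands a barrier that comes to 11.4 kcal/mol above the complex of the two partners, in electronic energy at ωB97M-V/def2-TZVP//B3LYP-D3(BJ)/def2-SVP in the gas phase. How far have the two forming bonds come at the transition state? The two forming bonds have made 26% of their change in bond order at the transition state, on average: by that measure (under 40% early, over 60% late) it is early; where it lies on the way, in per cent of the stretch, is another measure. The path has a single stage.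

I go on past the transition state. I look again at C1 and C2, C8 and N9. On the computed path, 76% of the way along the stretch of the path in which the bonds change, the electronic energy at B3LYP-D3(BJ)/def2-SVP in the gas phase lies 11.7 kcal/mol below the complex of the two partners; C1-C2 measures 1.88 Å (bond order 0.75), C8-N9 measures 1.90 Å (0.74). From the point at 76% of that stretch the energy has 42.5 kcal/mol yet to fall to the minimum at the product end of the path. The step carries a -54.2 kcal/mol reaction energy between the minima at the two ends of the path, in electronic energy at B3LYP-D3(BJ)/def2-SVP in the gas phase. This step's reaction energy is better taken from ωB97M-V/def2-TZVP, which on the same geometries gives -61.7 kcal/mol.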